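`C1CO[B-:5]([CH3:7])([O:1][OH:6])O1`

Boron B5 in the reactant carries a formal negative charge and four groups: the methyl carbon C7, the peroxide oxygen O1, and two oxygens of a five-membered ring that closes through two methylene carbons. O1 stands next to O6, and O6 ends the chain as a hydroxyl oxygen. The reaction as drawn is `C1CO[B-:5]([CH3:7])([O:1][OH:6])O1>>C1CO[B-:5]([O:1][CH3:7])([OH:6])O1`. The step drawn here, read from left to right, is a 1,2-shift of a carbon group from boron to oxygen in the hydroperoxide adduct of a boronic ester or a borane, the kind of step met in its oxidation. Read from the two sides, C7-O1 forms, B5-O6 forms, C7-B5 breaks and O1-O6 breaks. The ring stays as drawn on both sides. Boron keeps its formal negative charge, and in the product all four of its groups are bound through oxygen.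

The forecaster reasoned that several features would ease the step. It reasoned that the anionic boron would push electron density into the migrating carbon. The forecaster thought that the two ring oxygens would donate lone-pair density to boron and loosen the boron-carbon bond. The forecaster argued that the oxygen-oxygen bond would be among the weakest single bonds available. It expected the departing hydroxide to stay bound to boron and to leave no free charged species. Against this the forecaster judged methyl the least willing alkyl migrator, and it expected that to work against the ease of the step. For the overall change the forecaster reasoned that a weak oxygen-oxygen bond and a moderate boron-carbon bond would be traded for a strong carbon-oxygen bond and a very strong boron-oxygen bond. It expected the product with four oxygens on boron to be highly stabilised.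

How high does the step climb? Barriers are counted from the reactant at its lowest located minimum; unless something else is named they are given in electronic energy, in a conductor-like polarizable continuum model of water, at ωB97M-V/def2-TZVP//B3LYP-D3(BJ)/ma-def2-SVP (with p functions on hydrogen); the geometries were optimised in that medium too. The calculation gives a barrier of 33.4 kcal/mol in electronic energy above the reactant at its lowest located minimum at ωB97M-V/def2-TZVP//B3LYP-D3(BJ)/ma-def2-SVP (with p functions on hydrogen) in a conductor-like polarizable continuum model of water. The blind forecast of 18.0 kcal/mol for the barrier in electronic energy above the reactant at its lowest located minimum at ωB97M-V/def2-TZVP//B3LYP-D3(BJ)/ma-def2-SVP (with p functions on hydrogen) in a conductor-like polarizable continuum model of water lies 15.4 kcal/mol under the calculated value.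

That figure is a bare electronic energy. Zero-point energy is the vibrational energy that a molecule retains at its lowest vibrational level. Including it gives a barrier of 31.1 kcal/mol in electronic energy with zero-point energy above the reactant at its lowest located minimum at ωB97M-V/def2-TZVP//B3LYP-D3(BJ)/ma-def2-SVP (with p functions on hydrogen) in a conductor-like polarizable continuum model of water. Enthalpy comes next, with a barrier of 31.7 kcal/mol in enthalpy above the reactant at its lowest located minimum at ωB97M-V/def2-TZVP//B3LYP-D3(BJ)/ma-def2-SVP (with p functions on hydrogen) in a conductor-like polarizable continuum model of water. The harmonic free energy brings a barrier of 29.8 kcal/mol in free energy (harmonic, 1 atm) above the reactant at its lowest located minimum at ωB97M-V/def2-TZVP//B3LYP-D3(BJ)/ma-def2-SVP (with p functions on hydrogen) in a conductor-like polarizable continuum model of water. Treating the low modes after Grimme gives a barrier of 30.2 kcal/mol in free energy (low modes after Grimme, 1 atm) above the reactant at its lowest located minimum at ωB97M-V/def2-TZVP//B3LYP-D3(BJ)/ma-def2-SVP (with p functions on hydrogen) in a conductor-like polarizable continuum model of water. The change of standard state gives a barrier of 29.8 kcal/mol in free energy (harmonic, 1 M) above the reactant at its lowest located minimum at ωB97M-V/def2-TZVP//B3LYP-D3(BJ)/ma-def2-SVP (with p functions on hydrogen) in a conductor-like polarizable continuum model of water in the harmonic treatment. With the low modes after Grimme it gives a barrier of 30.2 kcal/mol in free energy (low modes after Grimme, 1 M) above the reactant at its lowest located minimum at ωB97M-V/def2-TZVP//B3LYP-D3(BJ)/ma-def2-SVP (with p functions on hydrogen) in a conductor-like polarizable continuum model of water.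

Turning to the level of theory, keeping the structures of the saddle point and of the minima on both sides as B3LYP-D3(BJ)/ma-def2-SVP (with p functions on hydrogen) gave them, the barrier in electronic energy above the reactant at its lowest located minimum in a conductor-like polarizable continuum model of water is 22.0 kcal/mol at B3LYP-D3(BJ)/ma-def2-SVP (with p functions on hydrogen), 22.2 kcal/mol at B3LYP-D3(BJ)/def2-TZVP, 27.6 kcal/mol at PBE0-D3(BJ)/def2-TZVP, 31.0 kcal/mol at ωB97X-D/def2-TZVP and 33.4 kcal/mol at ωB97M-V/def2-TZVP.

The solvent comes last. For the medium of the geometries, going from the gas phase to a conductor-like polarizable continuum model of water at B3LYP-D3(BJ)/ma-def2-SVP (with p functions on hydrogen), both on the geometries optimised in a conductor-like polarizable continuum model of water, in electronic energy, lowers the barrier, counted from the reactant at its lowest located minimum, by 6.8 kcal/mol. Likewise, going from the gas phase to a conductor-like polarizable continuum model of acetonitrile at B3LYP-D3(BJ)/ma-def2-SVP (with p functions on hydrogen), both on the geometries optimised in a conductor-like polarizable continuum model of water, in electronic energy, lowers the barrier, counted from the reactant at its lowest located minimum, by 6.6 kcal/mol. In the same way, going from the gas phase to a conductor-like polarizable continuum model of dichloromethane at B3LYP-D3(BJ)/ma-def2-SVP (with p functions on hydrogen), both on the geometries optimised in a conductor-like polarizable continuum model of water, in electronic energy, lowers the barrier, counted from the reactant at its lowest located minimum, by 5.8 kcal/mol.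

The step ends at the product. The path has a reaction energy of -77.5 kcal/mol in electronic energy between the minima at the two ends of the path at ωB97M-V/def2-TZVP//B3LYP-D3(BJ)/ma-def2-SVP (with p functions on hydrogen) in a conductor-like polarizable continuum model of water. The geometry's own level has a reaction energy of -78.6 kcal/mol in electronic energy between the minima at the two ends of the path at B3LYP-D3(BJ)/ma-def2-SVP (with p functions on hydrogen) in a conductor-like polarizable continuum model of water. The separated species have a reaction energy of -77.7 kcal/mol in electronic energy between the separate, relaxed molecules of the two sides at ωB97M-V/def2-TZVP//B3LYP-D3(BJ)/ma-def2-SVP (with p functions on hydrogen) in a conductor-like polarizable continuum model of water. The blind forecast of -70.0 kcal/mol for the reaction energy in electronic energy between the separate, relaxed molecules of the two sides at ωB97M-V/def2-TZVP//B3LYP-D3(BJ)/ma-def2-SVP (with p functions on hydrogen) in a conductor-like polarizable continuum model of water lies 7.7 kcal/mol over the calculated value.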